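`N[CH:4]=[O:8].C=[CH:6]CCNC`

The question is this: when C6 of an alkene attaches to C4 of a carbonyl group while H6 moves from C6 to O8, how high is the barrier and what does the transition state look like?

The forecaster could see the two structures, the bonds that change, the level and the medium, and it could see no number of the calculation. Partner A is `C=[CH:6]CCNC`, which bears H6 and C6, and partner B is `N[CH:4]=[O:8]`, which bears C4 and O8. Partner B carries an amino group on C4. Partner A carries a chain ending in a methylamino group on C6, and C6 keeps its double bond to the methylene end in the product. Two bonds form, C4-C6 and O8-H6, and one breaks, C6-H6, while C4-O8 drops to a single bond. The reacting atoms C4, C6, H6 and O8 form a ring of four atoms at the transition state.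

The forecaster reasoned that a ring of this size would force H6 into an acute angle between two heavy atoms. It expected poor overlap for making C4-C6 and moving H6 in the same step. The forecaster argued that the strength of the C6-H6 bond should raise the barrier. It thought the amino group on C4 would make the carbonyl group reluctant to react, and it expected this to raise the barrier too. The forecaster judged the step to be close to thermoneutral. From this it expected a transition state near the middle of the path, with H6 shared about equally between C6 and O8. The forecaster concluded with one figure for the barrier and with a length each for O8-H6 and C6-H6.

The answer begins at the saddle point, which has a single imaginary frequency of 2087i cm-1, and the path has a single stage. Now the motion across that saddle point. C6-H6 makes up 58% of the stretching of the three forming and breaking bonds in the imaginary mode, and O8-H6 makes up 42% of the stretching of the three forming and breaking bonds in the imaginary mode, while C4-C6 makes up 0% of the stretching of the three forming and breaking bonds in the imaginary mode.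

Next come the lengths, beginning on the oxygen side of H6. The optimised structure has O8-H6 at 1.17 Å at the transition state, set against O8-H6 at 0.97 Å at the product end of the path. The blind forecast of 1.30 Å for O8-H6 at the transition state came out 0.13 Å too long.

On the carbon side of H6, the calculation shows C6-H6 at 1.10 Å at the reactant end of the path, set against C6-H6 at 1.57 Å at the transition state. The forecast of 1.35 Å for C6-H6 came out 0.22 Å too short.

The new bond between the two carbons appears as C4-C6 at 2.23 Å, set against C4-C6 at 1.52 Å at the product end of the path.

The bond orders are of Wiberg's kind, in the IAO basis, at B3LYP-D3(BJ)/def2-SVP. The saddle point carries a C4-C6 bond order of 0.26 at the transition state, an O8-H6 bond order of 0.44 and a C6-H6 bond order of 0.29. Beside them stands a C4-O8 bond order of 1.16. C4-C6 stands at 27% of its change in bond order, and O8-H6 stands at 50% of its change in bond order. C6-H6 stands at 69% of its change in bond order. The three forming and breaking bonds have made 49% of their change in bond order on average, with a synchronicity of 0.77 at the transition state. The blind forecast that the transition state would be central holds: this is a central transition state.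

That leaves the energy. What follows is electronic energy at ωB97M-V/def2-TZVP on geometries from B3LYP-D3(BJ)/def2-SVP in the gas phase wherever nothing else is named, with each barrier counted from the separated molecules. Bending each molecule into its shape at the saddle point carries a price. The electronic distortion energy of partner A at B3LYP-D3(BJ)/def2-SVP in the gas phase, 49.8 kcal/mol, is larger than that of partner B, 13.3 kcal/mol. The two bent partners also have an electronic interaction energy of 4.8 kcal/mol between the two distorted partners at the transition state at B3LYP-D3(BJ)/def2-SVP in the gas phase. For the frontier orbitals of the separated molecules, the gap from the HOMO of partner A to the LUMO of partner B at B3LYP-D3(BJ)/def2-SVP, 6.6 eV, is smaller than the gap from the HOMO of partner B to the LUMO of partner A at B3LYP-D3(BJ)/def2-SVP, 7.5 eV.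

Finally, the height of the barrier. Keeping the structures of the saddle point and of the minima on both sides as B3LYP-D3(BJ)/def2-SVP gave them, the barrier in electronic energy above the separated molecules in the gas phase is 67.8 kcal/mol at B3LYP-D3(BJ)/def2-SVP, 73.2 kcal/mol at M06-2X/def2-TZVP and 73.9 kcal/mol at ωB97M-V/def2-TZVP. The blind forecast of 65.0 kcal/mol for the barrier in electronic energy above the separated molecules at ωB97M-V/def2-TZVP//B3LYP-D3(BJ)/def2-SVP in the gas phase came out 8.9 kcal/mol too low.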